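When these two molecules close a ring, which new bond gets going first? I start with the drawing: `C[C:7]#[N+:8][O-:9].C[C:1](C)=[N:6]C1CC1>>C[C:7]1=[N:8][O:9][C:1](C)(C)[N:6]1C1CC1`

The step drawn here, read from left to right, is a 1,3-dipolar cycloaddition of a nitrile oxide to an imine.

Partner A is `C[C:7]#[N+:8][O-:9]`, which bears C7, N8 and O9, and partner B is `C[C:1](C)=[N:6]C1CC1`, which bears C1 and N6.

In partner A, C7 carries a methyl group and a triple bond to N8, and N8 carries O9, with a formal positive charge on N8 and a formal negative charge on O9. In partner B, C1 carries two methyl groups and a double bond to N6, and N6 carries a cyclopropyl ring. The product needs two new bonds, C7-N6 and O9-C1, and they close a five-membered ring of C7, N8, O9, C1 and N6. In that ring N6-C1 drops to a single bond, and C7-N8 is drawn as a double bond in place of the triple bond. C1 ends up carrying both methyl groups, O9 and N6.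

That leaves plain questions for anyone planning to make this ring. Do the two new bonds form in one go, or does an intermediate stand between them? Which partner hands electrons to the other? What does it cost to bend each partner into shape? How high is the climb, and where does the step end?

Take the sequence of events. Along the path the bonds change in one stage, and along the path C7-N6 changes before O9-C1. The optimised saddle point has lengths of 2.04 Å for C7-N6 and 2.44 Å for O9-C1 at the transition state. The finished ring has C7-N6 measuring 1.39 Å at the product end of the path and O9-C1 measuring 1.44 Å.

How far have the bonds come at the saddle point? Charges are IAO charges and bond orders are Wiberg bond orders in the IAO basis, at B3LYP-D3(BJ)/def2-SVP. The new bonds appear as C7-N6 with a bond order of 0.32 at the transition state and O9-C1 with a bond order of 0.15. On the old bonds, the same structure has C7-N8 with a bond order of 2.11, N6-C1 with a bond order of 1.64 and N8-O9 with a bond order of 1.33. The two forming bonds have made 23% of their change in bond order on average, and the transition state is early.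

Now the electrons. Partner B has given up 0.10 e of charge at the transition state, and partner A has taken up 0.10 e of charge at the transition state.

Next comes the cost, and with it the energies. Energies are given in free energy (harmonic, 1 M) at ωB97M-V/def2-TZVP//B3LYP-D3(BJ)/def2-SVP in the gas phase and a barrier is counted from the complex of the two partners, unless something else is named. For bending the partners into shape, the electronic distortion energy of partner A at B3LYP-D3(BJ)/def2-SVP in the gas phase, 20.7 kcal/mol, is larger than that of partner B, 4.2 kcal/mol. Against that stands an electronic interaction energy of -17.2 kcal/mol between the two distorted partners at the transition state at B3LYP-D3(BJ)/def2-SVP in the gas phase.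

How high is the climb? The calculation gives a barrier that comes to 19.2 kcal/mol above the complex of the two partners, in free energy (harmonic, 1 M) at ωB97M-V/def2-TZVP//B3LYP-D3(BJ)/def2-SVP in the gas phase.

Where does the step end? The path closes with a reaction energy of -34.0 kcal/mol between the minima at the two ends of the path, in free energy (harmonic, 1 M) at ωB97M-V/def2-TZVP//B3LYP-D3(BJ)/def2-SVP in the gas phase.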